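The same atoms and the same bonds stand on both sides of this step, and the drawing of the end is the drawing of the start. You asked how the molecule gets from one to the other, and what the trip costs. Here it is: `n1c[n:9](C(c2ccccc2)(C)[CH3:4])[c:1]([n:7]1)-[c:2]1[c:3](c(Cl)cc[cH:6]1)[Cl:8]`. A triazole ring is tied through C1-C2 to a benzene ring carrying a pair of chlorine atoms. No bond forms or breaks: this is a biaryl-type turn through the plane. The triazole and the benzene ring swing about that single bond like a pair of doors on a shared hinge, and the atoms flanking the hinge are the ones to watch. Of the four atoms beside the axis, N7 is bare, N9 bears a branched alkyl carbon, C6 bears a hydrogen and C3 bears a chlorine. The branched carbon carries a phenyl ring and a pair of methyl groups; H4 sits on one of those methyl groups, H6 is the hydrogen on C6, and Cl8 is the chlorine on C3, with the second chlorine on the next ring carbon along. Both geometries and energies were obtained with OrbMol v2, which is a neural network potential. The drawing leaves several things open. How far out of line do the rings stand at the start and the end? Which atoms pass which on the way through? How tight do the contacts on each edge get? Do the hinge and the angle beside it give way at all? And how much energy does the passage take? Take the shape first. In the form it leaves the twist of one ring against the other is about 85°, at the transition state 2°, in the form it reaches about 85°. At the saddle point N9 faces C6 and N7 faces C3. A second flat form, N9 beside C3, was left out. Stay with the path that was followed. At the saddle point the dihedral angle N9-C1-C2-C3 comes to 178°. At the transition state, where N9 meets C6, H4···H6 is down to 1.95 Å. On the edge where N7 faces C3, the closest contact at the saddle point is N7···Cl8 at 2.81 Å. The angle N7-C1-C2 reads 121° in the transition structure, against 124° in the form it leaves and 124° in the form it reaches. C1-C2 goes from 1.48 Å through 1.49 Å in the transition state to 1.48 Å. The potential was fitted to ωB97M-V/def2-TZVPD. That leaves the energies, the last of your questions. Energies are gas-phase electronic energy, measured from the starting minimum. The path crests at a saddle point 14.9 kcal/mol above the start. The path was traced from a single starting conformer. End minus start comes to 0.6 kcal/mol, and the two count as level.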